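Let us start with what stands on the board. One partner is `[O:3]=[CH:7]O`: its carbon C7 carries a hydrogen, a hydroxyl group and the doubly bonded oxygen O3. The other is `[H]/N=[C:9](/C)[NH2:1]`: its carbon C9 carries a methyl group, an imine nitrogen and the amino nitrogen N1. In the product `[H]/N=[C:9](/C)[O:3][CH:7]([NH2:1])O` the amino group sits on C7 and O3 bridges C7 and C9. Reading the two sides against each other, N1-C7 forms, C9-O3 forms, C9-N1 breaks, and C7-O3 drops to a single bond. The four atoms N1, C7, O3 and C9 make up the ring of four reacting atoms at the transition state.

What would one expect from the structures alone? The forecaster reasoned that a ring of four atoms gives poor orbital overlap, so it expected a barrier typical of a forced thermal rearrangement. The forecaster pictured N1 as the nucleophile and C7 as the electrophilic site, so the attack of nitrogen on that carbon should open the path. The forecaster thought that O3 would then take up electron density and swing over to C9. The forecaster judged C9-N1 to be the sturdiest of the changing bonds, and it reasoned that this bond should give way only once both new bonds were largely made. From that it expected C9-O3 to change before C9-N1. The forecaster argued that the bond breaking would come at the end, so the transition state should be late. The forecaster also pictured two stages through a single transition state, with nitrogen addition expected to be followed by a separate stage of oxygen attack and nitrogen release.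

Now we walk the path itself, and we need our conventions on the board: barriers are counted from the complex of the two partners; unless something else is named they are given in electronic energy, in the gas phase, at B3LYP-D3(BJ)/def2-SVP. For the bonds, the charges are IAO charges and the bond orders are of Wiberg's kind, in the IAO basis.

We look at the reactant end of the stretch and ask where the four ring atoms stand relative to each other. 2% into the stretch of the path in which the bonds change, the electronic energy at B3LYP-D3(BJ)/def2-SVP in the gas phase stands at 14.0 kcal/mol above the complex of the two partners; N1-C7 is 2.23 Å long (bond order 0.12), C9-O3 is 2.55 Å long (0.01), C9-N1 is 1.40 Å long (1.09).

Which of the bonds moves next? As for the two new bonds, along the path N1-C7 changes before C9-O3. Set against the bond that breaks, along the path N1-C7 changes before C9-N1.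

Where does the top lie? In the calculation the transition state comes at 58% of the stretch of the path in which the bonds change. The climb to that point comes out as a barrier of 54.0 kcal/mol in electronic energy above the complex of the two partners at B3LYP-D3(BJ)/def2-SVP in the gas phase. With the second functional on the same geometry we have a barrier of 53.6 kcal/mol in electronic energy above the complex of the two partners at ωB97M-V/def2-TZVP//B3LYP-D3(BJ)/def2-SVP in the gas phase.

Beyond the top, the thing to watch is the amino nitrogen between its old carbon and its new one, and the oxygen at C9. 76% into the stretch of the path in which the bonds change, the electronic energy at B3LYP-D3(BJ)/def2-SVP in the gas phase stands at 44.9 kcal/mol above the complex of the two partners; N1-C7 is 1.47 Å long (bond order 0.95), C9-O3 is 1.69 Å long (0.65), C9-N1 is 1.98 Å long (0.28).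

With the path walked, we can go back to the forecast. On the height, the blind forecast of 38.0 kcal/mol for the barrier in electronic energy above the complex of the two partners at B3LYP-D3(BJ)/def2-SVP in the gas phase lies 16.0 kcal/mol under the calculated value. The blind forecast that the transition state would be late does not hold: judged by how far the bond changes have come, the transition state is central. Concerning the course of the path as a whole, the forecast that the path would run in two stages does not hold: along the path the bonds change in one stage. That leaves the sequence of the two bonds at C9: the forecast that C9-O3 would change before C9-N1 along the path has the bond orders leaning against it: beyond the top they put C9-N1 ahead, though not by enough on every measure for a firm call.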